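Same on both sides of this step: every atom, every bond, every ring, the whole drawing, `c1c(C(F)(F)F)c(ccc1C(F)(F)F)CN1c2ccc(N[S:2]([CH:1]3[CH2:6][CH2:5][CH2:7][CH2:4][CH2:3]3)(=O)=O)cc2CC1`. The neural network potential OrbMol v2 provided the energies and structures. Start at C1, the ring carbon with the sulfur S2 on it. C1 is bonded to C3 and C6, and the ring runs on through C3-C4, C4-C7, C7-C5 and C5-C6. Those other ring carbons are plain methylene carbons, which leaves C1 as the only ring atom holding a substituent. The motion is a cyclohexane ring moving out of its chair. S2 is a sulfonyl sulfur with its oxygens, and its nitrogen, which keeps one hydrogen, leads out to the benzene ring of an indoline. The indoline nitrogen carries a benzyl group, and that group's ring bears trifluoromethyl groups at the ortho and para positions. All of that is one arm hanging off C1, and it rides along while the ring carbons do the moving. The saturated part of the indoline is a ring too, but the motion here belongs to the cyclohexane alone.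

The drawing gives connectivity only, and a few questions stay open. Which way does the arm point from C1 at the start, and which chair is that? The chair is the one in which S2 on C1 is axial. The path starts from this chair, which need not be the lower one. Where does the ring head from there? From the chair the ring goes over to a twist-boat. How puckered is the ring along the way? The ring's puckering amplitude reads 0.58 Å at the top, against 0.54 Å in the chair and 0.79 Å in the twist-boat. The potential imitates ωB97M-V/def2-TZVPD. Now the cost: what does it take to get over, and where does the ring land? Values are gas-phase electronic energy, measured from the first minimum. The path crosses a saddle point 9.1 kcal/mol above the start. The path began from one initial conformer. The end lies 3.9 kcal/mol above the start. That leaves 5.2 kcal/mol for the reverse step. The step stops before the other chair, which was not calculated.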